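`CC[N+:4](C)([O-:9])[CH3:8]`

Make C8-O9, break C8-N4: that is the whole job in `CC[N+:4](C)([O-:9])[CH3:8]>>CC[N:4](C)[O:9][CH3:8]`. This step is classed by the bonds that change in it: a carbon-oxygen bond forms and a carbon-nitrogen bond breaks; the other members are steps that start from one molecule, taken from a public data set and computed anew, that share this pattern. In the steps of one class the same bonds change and the same ones share an atom; the members have at most 10 non-hydrogen atoms.

The starting material is a tertiary amine oxide, one molecule that is neutral overall but drawn with two formal charges. N4 carries the positive charge and has four bonds: to an ethyl group, to a methyl group, to the methyl carbon C8 and to O9. O9 carries the negative charge, and its single bond to N4 is the only bond it has. C8 is a plain methyl carbon with three hydrogens, and N4 is its one non-hydrogen neighbour. N4 and O9 are directly bonded, so C8 changes partner between two neighbouring atoms within the same molecule. The product is an ether of a hydroxylamine, also neutral overall and now drawn with no formal charges. The new C8-O9 bond makes a methoxy group on N4; O9 now bears C8 and N4, and N4, with three bonds, is a neutral amine nitrogen.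

In this class one molecule passes through the saddle point; level, geometries and harmonic frequencies: B3LYP-D3(BJ)/def2-SVP, gas phase; both barriers count from the minimum at the reactant end of the path. The zero-point energy is the vibrational energy left at absolute zero; the saddle point's share less the starting point's is added to the electronic barrier. For this step the calculation gives 57.0 kcal/mol in electronic energy and 54.6 kcal/mol with zero-point energy: its correction is -2.4 kcal/mol. -2.1 kcal/mol is the median correction over 137 of the class's steps, and -2.7 kcal/mol to -0.9 kcal/mol holds four in five of them; the step told here lies inside that range. An estimate for a further step of the class: its electronic barrier with 2.1 kcal/mol taken off, give or take 1.2 kcal/mol; at least four counted steps in five bear that out. Checked on this step itself: 54.9 kcal/mol from the rule, 54.6 kcal/mol from the calculation, a distance of 0.3 kcal/mol, inside the margin.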